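For the step `C[CH:5]1[CH:4]=[C:7]1N>>C[C:5]1=[CH:4][CH:7]1N`, how large is the barrier, where does it stand among the steps of its class, and what allowance belongs to a next step of that class?

Sorted by what happens to the bonds, this step stands with steps that start from one molecule, from a public data set, recomputed alike, in which likewise a carbon-hydrogen bond forms, a carbon-hydrogen bond breaks, a carbon-carbon single bond becomes a double bond and a carbon-carbon double bond becomes a single bond. For the class it counts which bonds change and which of them share an atom, nothing else in the molecule; no member has more than 8 non-hydrogen atoms.

The bond C7-H5 has to be made and the bond C5-H5 has to be broken. The reactant is a neutral cyclopropene, a ring of three carbon atoms that holds one carbon-carbon double bond and carries a methyl group and a primary amino group. C5 is the saturated ring carbon and bears the methyl group and H5. C4 bears one hydrogen and is doubly bonded to C7, and C7 bears the amino group. C5 and C7 are directly bonded in the ring, so H5 passes between neighbouring ring atoms. In the same step C5-C4 rises to a double bond and C7-C4 drops to a single bond. The product is a neutral isomer and again a cyclopropene, with the methyl group on the doubly bonded C5 and with C7 saturated, bearing the amino group and H5.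

On geometries from B3LYP-D3(BJ)/def2-SVP throughout: electronic energies in the gas phase, with barriers from the minimum at the reactant end of the path. From B3LYP/def2-SVP to B3LYP-D3(BJ)/def2-SVP this step's barrier goes from 76.4 kcal/mol to 75.5 kcal/mol: by -0.9 kcal/mol. In its class, 194 steps computed alike, the same change comes to -0.1 kcal/mol in the median and to between -0.6 kcal/mol and +0.3 kcal/mol in eight of ten: this step lies under the lower end of that span. In the median the class hardly moves, by -0.1 kcal/mol: what matters is the allowance; for a next step computed alike expect the barrier at B3LYP-D3(BJ)/def2-SVP within 0.5 kcal/mol of its barrier at B3LYP/def2-SVP plus the class's median: of the steps counted, eight of ten or more bear that out. This step itself: 76.4 kcal/mol at B3LYP/def2-SVP against 75.5 kcal/mol at B3LYP-D3(BJ)/def2-SVP, 0.9 kcal/mol apart; with the median added 76.3 kcal/mol, 0.8 kcal/mol apart: outside the allowance. This step is itself among the 194 steps counted.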